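In `Fc1ccc(/[CH:5]=[S+:7]/[O-:6])cc1.CS[CH:3]=[CH2:9]>>CS[C@@H:3]1[O:6][S:7][C@@H:5](c2ccc(F)cc2)[CH2:9]1`, the left-hand molecule ends in a chain of three atoms: C5, S7 and O6. C5 carries one hydrogen and a phenyl ring with fluorine para to C5, and a double bond joins it to S7. S7 bears a formal positive charge, and O6, at the end of the chain, bears a formal negative charge. In the other molecule, C3 carries one hydrogen and a methylthio group, and C9 is a methylene end joined to C3 by a double bond.

Which atoms of the two molecules meet? The two new bonds are C5-C9 and O6-C3, so the methylene end goes to the carbon with the aryl ring, and the carbon with the methylthio group goes to oxygen.

What becomes of the two double bonds? C5-S7 drops to a single bond, and C9-C3 drops to a single bond. In the product S7 is bonded to O6 and C5, O6 is bonded to S7 and C3, and the drawn structure bears no formal charges.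

What ring does the product contain? Read round from C3, it runs through O6, S7, C5 and C9 and closes on C3: five atoms, of which three are carbon. C9 stands between C3 and C5 as a methylene group, while O6 and S7 fill the other arc. The methylthio group stays on C3, which now carries both oxygen and sulfur, and the aryl ring stays on C5. Both of these carbons are stereocentres in the product as drawn. The sulfur of the methylthio group takes part in no bond change.

What shape does the step pass through? C5-C9 and O6-C3 form in the same step. At its transition state the reacting atoms form a ring of five atoms, and the shape is exo.

Energies are electronic, at B3LYP-D3(BJ)/def2-SVP; the barrier is counted from the complex of the two partners; each number in a solvent rests on single points at the gas-phase geometries and is set against the gas phase; 0.5 kcal/mol or less counts as about the same.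

For this ring closure the calculation finds a barrier of 13.8 kcal/mol in the gas phase.

Acetonitrile lowers the barrier by 0.4 kcal/mol in the conductor-like model and lowers it by 1.4 kcal/mol in SMD: the first counts as about the same as in the gas phase.

Toluene lowers the barrier by 0.2 kcal/mol in the conductor-like model and lowers it by 1.0 kcal/mol in SMD: the first counts as about the same as in the gas phase.

Acetonitrile and toluene leave the barrier about where the other does, 0.2 kcal/mol apart, both in the conductor-like model.

Charges are IAO charges.

The labelled atoms are C5, S7 and O6 of the aryl-bearing molecule and C3 and C9 of the vinyl group: C5-C9 and O6-C3 form, C5-S7 drops to a single bond, C9-C3 drops to a single bond, and O6-S7 is drawn single on both sides.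

Signs aside, the labelled atoms bear 0.41 e less charge at the transition state than at the reactant end of the path. In every 100 steps computed alike whose labelled atoms bear over 0.10 e less charge, signs aside, at the transition state, acetonitrile in the conductor-like model lowers the barrier in 31, raises it in 34 and leaves it about the same in 35: this step belongs to the 35 with about the same barrier; in SMD acetonitrile lowers this step's barrier.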